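`C[N:2]([C:8](C(F)F)=[O:6])[SiH:1](C)C>>C/[N:2]=[C:8](\C(F)F)[O:6][SiH:1](C)C`

`C[N:2]([C:8](c1cccc(C#N)c1)=[O:6])[SiH:1](C)C>>C/[N:2]=[C:8](\c1cccc(C#N)c1)[O:6][SiH:1](C)C`

One class holds both reactions shown: taken from left to right as drawn, either one is a 1,3-shift of a silyl group from nitrogen to oxygen.

In the difluoromethyl member and the 3-cyanophenyl member alike, the same four labelled atoms carry the change: Si1, N2, C8 and O6. The left-hand side of each reaction is an amide. Its nitrogen N2 bears a methyl group, the carbonyl carbon C8 and a silyl group, whose silicon Si1 holds one hydrogen and two methyl groups. O6 is doubly bonded to C8 and has no bond to silicon. On the right-hand side stands an isomer of that amide, in which the silyl group is on O6 and N2 is doubly bonded to C8.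

The Si1-O6 bond is new on the right-hand side, and the Si1-N2 bond is gone. N2-C8 rises to a double bond, and C8-O6 drops to a single bond. These changes are the same in both members.

The one group that differs is the substituent on C8: difluoromethyl in the difluoromethyl member, 3-cyanophenyl in the 3-cyanophenyl member. On both sides of each reaction it is attached directly to C8, an atom whose bonds change, and it is one bond away from neither N2 nor O6 alone but joined to the carbon that links them. Both fluorines stand on the carbon attached to C8. The cyano group stands on the ring carbon two ring bonds away from the ring carbon attached to C8.

A difference of 1.0 kcal/mol or less is too close to call; above that, the lower reaction energy is the more negative or less positive one; right-hand side less left-hand side, taken between the reactant and the product, each at its lowest located minimum: that is either member's reaction energy; the four numbers rest on the structures optimised at B3LYP-D3(BJ)/def2-SVP, on which the harmonic frequencies are computed at the same level; only the kind of energy changes; level and medium stay B3LYP-D3(BJ)/def2-SVP and the gas phase; zero-point correction means adding, for each molecule, the energy that its harmonic vibrations keep at absolute zero.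

In electronic energy, 4.5 kcal/mol is computed as the reaction energy of the difluoromethyl member, 3.4 kcal/mol as that of the 3-cyanophenyl member; the difference comes to 1.1 kcal/mol, and the lower value belongs to the 3-cyanophenyl member.

The reaction energies in the zero-point-corrected energy are 4.0 kcal/mol (the difluoromethyl member) and 3.0 kcal/mol (the 3-cyanophenyl member): a difference of 1.0 kcal/mol, too close to call.

The difference, the 3-cyanophenyl member's reaction energy less the difluoromethyl member's, is what a formal exchange would cost or give: the 3-cyanophenyl member's reaction forwards together with the difluoromethyl member's backwards.

On going from electronic energy to the zero-point-corrected energy the reaction energy of the difluoromethyl member shifts by -0.5 kcal/mol, the one of the 3-cyanophenyl member by -0.4 kcal/mol; with its sign, the difference is -1.1 kcal/mol before and -1.0 kcal/mol after the change, 0.1 kcal/mol apart.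

For this class the count runs over 216 pairs, which draw on 160 reactions: the median sizes are 0.4 kcal/mol for the shift of a reaction energy and 0.2 kcal/mol for the change of a difference; in eight pairs out of ten the change stays at 0.3 kcal/mol or less; a lower member can be named in electronic energy in 95 pairs: in the zero-point-corrected energy the same member is lower in 87, the other in none, and the call is too close in 8; this pair is one of the pairs counted for the class.

In the case of one more pair from this class, the difference in the zero-point-corrected energy can be put equal to the one in electronic energy, a rule that is off by 0.3 kcal/mol or less eight times out of ten; the lower member stays the lower in 87 of 95 pairs that can be ranked; for a single reaction energy the median shift is 0.4 kcal/mol: at least twice a difference's 0.2 kcal/mol; what is measured is the change of the kind of energy, not the error of the harmonic treatment.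

In this pair the difference changes by 0.1 kcal/mol, within the rule's 0.3 kcal/mol; the ranking that can be given in electronic energy, with the 3-cyanophenyl member lower, is too close to call in the zero-point-corrected energy.

How often such an estimate holds was counted on some computed cases of the class; for further cases it may hold less often.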